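Let us put both partners on the whiteboard and read them as drawn. The first is `FC(F)(F)[C:9]([CH:8]=[CH2:2])=[O:5]`. Its carbonyl carbon C9 carries the trifluoromethyl group on one side and the vinyl unit on the other; C8 is the inner vinyl carbon and C2 is the methylene end. O5 is the carbonyl oxygen. So we have a chain of four atoms, C2, C8, C9, O5, with double bonds drawn at either end of it. The second partner is `C1[CH:3]=[CH:1]1`, a ring of three carbons in which C3 and C1 share the double bond and the remaining carbon is a methylene.

The product is `FC(F)(F)[C:9]1=[CH:8][CH2:2][C@@H:3]2C[C@@H:1]2[O:5]1`. Two bonds form. C2-C3 forms between the methylene end and one ring carbon, and O5-C1 forms between the carbonyl oxygen and the other. Inside the chain, C8-C9 rises to a double bond, C2-C8 drops to a single bond, and C9-O5 drops to a single bond. In the small ring, C3-C1 drops to a single bond, and the three-membered ring stays in place, now fused to the new oxygen-containing ring. The trifluoromethyl group ends up on C9, next to O5. At the transition state the reacting atoms form a ring of six, and the arrangement is exo.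

What do we want to know? How high is the barrier? Where on the path does the transition state lie? And where do the two new bonds stand at given points of the journey?

Two conventions, so that we all read the numbers alike: bond orders are Wiberg bond orders in the IAO basis, and what follows is electronic energy at B3LYP-D3(BJ)/def2-SVP in the gas phase wherever nothing else is named, with each barrier counted from the complex of the two partners.

We walk from the reactant end. The thing to look at there is the pair of gaps between the partners, carbon to carbon and oxygen to carbon: 4% into the stretch of the path in which the bonds change, the electronic energy at B3LYP-D3(BJ)/def2-SVP in the gas phase stands at 6.9 kcal/mol above the complex of the two partners; C2-C3 is 2.62 Å long (bond order 0.07), O5-C1 is 2.53 Å long (0.05).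

Where is the top? In the calculation, the transition state lies at 35% of the stretch of the path in which the bonds change. As for its character, judged by how far the bond changes have come, the transition state is early.

Next we look again at the same two contacts, now in the middle of the stretch: 50% into the stretch of the path in which the bonds change, the electronic energy at B3LYP-D3(BJ)/def2-SVP in the gas phase stands at 7.9 kcal/mol above the complex of the two partners; C2-C3 is 1.98 Å long (bond order 0.60), O5-C1 is 2.14 Å long (0.37).

Each new bond also has its own marker. For the carbon-carbon bond, C2-C3 reaches half of its change at 45% of the stretch of the path in which the bonds change. For the oxygen-carbon bond, O5-C1 reaches half of its change at 58% of that stretch. On the shape of the whole journey, the path has a single stage.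

That leaves the height. The path itself has a barrier in electronic energy above the complex of the two partners at B3LYP-D3(BJ)/def2-SVP in the gas phase that comes to 11.9 kcal/mol. A second energy on the same geometries yields a barrier in electronic energy above the complex of the two partners at ωB97M-V/def2-TZVP//B3LYP-D3(BJ)/def2-SVP in the gas phase that comes to 16.1 kcal/mol.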